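The azide `Fc1cccc([N:8]=[N+:6]=[N-:7])c1` bears the fluorophenyl group on N8, N6 is its central nitrogen, and N7 is a terminal nitrogen with no substituent. The alkene `C[Se][CH:9]=[CH2:2]` carries the methylseleno group on C9, and C2 is a methylene end. Two ways of joining these molecules exist, and each makes a ring of three nitrogens and two carbons. On the path named substituted carbon at terminal nitrogen, `Fc1cccc([N:8]=[N+:6]=[N-:7])c1.C[Se][CH:9]=[CH2:2]>>C[Se][C@@H:9]1[N:7]=[N:6][N:8](c2cccc(F)c2)[CH2:2]1`, N8-C2 and N7-C9 form, and the product is `C[Se][C@H]1CN(c2cccc(F)c2)N=N1`. On the path named substituted carbon at substituted nitrogen, `Fc1cccc([N:8]=[N+:6]=[N-:7])c1.C[Se][CH:9]=[CH2:2]>>C[Se][C@@H:9]1[N:8](c2cccc(F)c2)[N:6]=[N:7][CH2:2]1`, N8-C9 and N7-C2 form, and the product is `C[Se][C@H:9]1[CH2:2][N:7]=[N:6][N:8]1c1cccc(F)c1`. In both products C2-C9 drops to a single bond, and so does N8-N6. Where N8-C9 forms, the methylseleno group and the fluorophenyl group are on neighbouring ring atoms; where N8-C2 forms, C9 is bonded to N7 instead.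

From the structures the forecaster reasoned that the alkene would act as the electron-rich partner and the azide as the electron-poor one. The methylseleno group on C9 was expected to push electron density to C2, the far end of the alkene. C2 would then be the nucleophilic carbon, and N7 would be the electrophilic end of the azide. The forecaster argued that C2 should attack N7 and that selenium should stabilise the positive character developing on C9. It reasoned that the ring would then close between C9 and N8. The opposite pairing was thought to be a mismatch of polarity. The forecaster expected that the path with the substituted carbon at substituted nitrogen would have the lower barrier. It thought that selenium would be a softer and weaker donor than oxygen or nitrogen, and it expected that the polarity of the alkene would be real but not extreme.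

The setting, unless another is named: electronic energy, ωB97M-V/def2-TZVP//B3LYP-D3(BJ)/def2-SVP, the gas phase, with a barrier measured from the separated molecules. Concerning the two barriers, the blind forecast that the substituted carbon at substituted nitrogen path would have the lower barrier holds: the barrier in electronic energy above the separated molecules at ωB97M-V/def2-TZVP//B3LYP-D3(BJ)/def2-SVP in the gas phase on the substituted carbon at substituted nitrogen path, 19.7 kcal/mol, is lower than that on the substituted carbon at terminal nitrogen path, 21.0 kcal/mol. The blind forecast of 3.0 kcal/mol for the gap by which the substituted carbon at substituted nitrogen path would lie below the other, both barriers taken in electronic energy above the separated molecules at ωB97M-V/def2-TZVP//B3LYP-D3(BJ)/def2-SVP in the gas phase, came out 1.7 kcal/mol too large, which counts as a hit. In the calculation, the barrier in electronic energy above the separated molecules at ωB97M-V/def2-TZVP//B3LYP-D3(BJ)/def2-SVP in the gas phase of the substituted carbon at terminal nitrogen path lies 1.3 kcal/mol above that of the substituted carbon at substituted nitrogen path. The substituted carbon at substituted nitrogen path is favoured over the substituted carbon at terminal nitrogen path, of the paths computed.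

Each path can now be followed to its transition state, where the two new bonds stand side by side. Bond orders are Wiberg bond orders in the IAO basis, at B3LYP-D3(BJ)/def2-SVP. The closure at the terminal nitrogen comes next. N7-C9 at the transition state of the substituted carbon at terminal nitrogen path, 2.17 Å, is longer than N8-C2, 2.12 Å. Bond by bond, N8-C2 has made 36% of its change in bond order at the transition state of the substituted carbon at terminal nitrogen path, and N7-C9 has made 35% of its change in bond order. N8-C2 and N7-C9 are about equally far along at the transition state of the substituted carbon at terminal nitrogen path.

The closure at the substituted nitrogen has its own geometry. N8-C9 at the transition state of the substituted carbon at substituted nitrogen path, 2.27 Å, is longer than N7-C2, 2.04 Å. In bond order, N8-C9 has made 26% of its change in bond order at the transition state of the substituted carbon at substituted nitrogen path, and N7-C2 has made 43% of its change in bond order. At the transition state of the substituted carbon at substituted nitrogen path, N8-C9 is less advanced than N7-C2. As for the position of the saddle points on the way to the rings, the transition state is early in both paths.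

Turning to the two products, the reaction energy in electronic energy between the separate, relaxed molecules of the two sides at ωB97M-V/def2-TZVP//B3LYP-D3(BJ)/def2-SVP in the gas phase on the substituted carbon at substituted nitrogen path, -31.9 kcal/mol, and that on the substituted carbon at terminal nitrogen path, -31.4 kcal/mol, are about the same. The method that supplied the geometries also gives a pair of barriers: the barrier in electronic energy above the separated molecules at B3LYP-D3(BJ)/def2-SVP in the gas phase on the substituted carbon at terminal nitrogen path, 14.9 kcal/mol, is higher than that on the substituted carbon at substituted nitrogen path, 12.7 kcal/mol.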